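What the forecaster could see: the two sides of the reaction, the bonds that change, the level and the medium. What it could not see: any number from the calculation, so no energy, no length and no bond order. That split is worth keeping in mind when rereading these notes. The step as drawn: `CC(C)Oc1ccc(-[c:6]2[n:3][n:5][n:7](C)[n:4]2)o1>>CC(C)Oc1ccc([C:6]#[N+:4][N-:7]C)o1.[N:3]#[N:5]`. As drawn, from left to right, this step is a loss of dinitrogen from a 2,5-disubstituted tetrazole to a nitrile imine.

Reading the drawing atom by atom. The five-membered ring runs C6, N3, N5, N7, N4 and back to C6. N7 bears the methyl group. C6 bears the furan ring, and the furan carries the isopropoxy group on the carbon at the far side of its ring oxygen. Two ring bonds are marked to break, C6-N3 and N7-N5. N3 stays bonded to N5, and that pair leaves as dinitrogen. C6, N4 and N7 stay joined as an open chain, with a triple bond drawn between C6 and N4, a formal positive charge on N4 and a formal negative charge on N7. The furan ring and the isopropoxy group are drawn unchanged on both sides.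

Three questions to hold on to: how high is the climb, how long are the two breaking bonds at the saddle point, and where on the path does the saddle point sit?

The forecaster reasoned that the energy would rise steeply along the path because the molecule would give up a stabilised ring and would end as a high-energy linear dipole. It expected the furan ring with its isopropoxy group to stabilise the transition state a little by conjugating with C6. The forecaster judged that the methyl group on N7 would be a spectator. It guessed one value for the barrier from that reasoning.

For the geometry the forecaster expected both breaking bonds to be stretched at the transition state. It reasoned that the forming dinitrogen triple bond would pull N5 toward N3 and that the carbon-nitrogen bond would be the stiffer one. It guessed one length for C6-N3 and one for N7-N5.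

On the shape of the saddle point, the forecaster reasoned that both bonds would be well along in breaking while the linear chain and the dinitrogen triple bond would still be unfinished. The forecaster concluded that the transition state would be central.

Now the other side of the notes, the calculation itself. What follows is electronic energy at ωB97M-V/def2-TZVP on geometries from B3LYP-D3(BJ)/def2-SVP in the gas phase wherever nothing else is named, with each barrier counted from the reactant at its lowest located minimum. Taking the two sides of the equation, the calculation has a reaction energy of 23.7 kcal/mol in electronic energy between the separate, relaxed molecules of the two sides at ωB97M-V/def2-TZVP//B3LYP-D3(BJ)/def2-SVP in the gas phase. Next comes the saddle point, and the path has to cross a 49.8 kcal/mol barrier in electronic energy above the reactant at its lowest located minimum at ωB97M-V/def2-TZVP//B3LYP-D3(BJ)/def2-SVP in the gas phase. The blind forecast of 39.0 kcal/mol for the barrier in electronic energy above the reactant at its lowest located minimum at ωB97M-V/def2-TZVP//B3LYP-D3(BJ)/def2-SVP in the gas phase came out 10.8 kcal/mol too low.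

Now the ring bonds that break. The path opens with C6-N3 measuring 1.37 Å at the reactant end of the path, and the saddle point has C6-N3 measuring 1.79 Å at the transition state. The forecast of 2.05 Å for C6-N3 came out 0.26 Å too long. The second breaking bond starts with N7-N5 measuring 1.33 Å at the reactant end of the path, and the saddle point has N7-N5 measuring 2.05 Å at the transition state. The forecast of 1.95 Å for N7-N5 came out 0.10 Å too short, which counts as a hit.

Lengths alone leave the electrons out, so on to bond orders and charges. By bond order is meant the Wiberg bond order in the IAO basis, by charge the IAO charge, at B3LYP-D3(BJ)/def2-SVP. The two breaking bonds show a C6-N3 bond order of 0.55 at the transition state and an N7-N5 bond order of 0.40. Elsewhere in the ring the saddle point shows a C6-N4 bond order of 1.78, an N4-N7 bond order of 1.41 and an N5-N3 bond order of 2.45. The methyl-bearing nitrogen starts with a charge of 0.15 e on N7 at the reactant end of the path and arrives with a charge of -0.15 e on N7 at the transition state. In the departing pair the calculation has a charge of -0.22 e on N3 at the reactant end of the path, then a charge of -0.08 e on N3 at the transition state.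

What does the path look like as a whole? Along the path the bonds change in one stage. And how far have the two breaking bonds come by the saddle point? C6-N3 has covered 58% of the way to its product bond order at the transition state, and N7-N5 has covered 70% of the way to its product bond order. On average the two breaking bonds stand at 64% of their change in bond order. As for where the saddle point sits, the blind forecast that the transition state would be central does not hold: the saddle point is late.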